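The forecaster saw only the drawn structures, the list of bonds that change, and the level and medium that were asked for. It saw no energy, no distance and no bond order from the calculation. The whole step, with labels on the reacting atoms, is `F[C:9]([CH:2]=[CH2:6])=[CH2:1].CO/[CH:8]=[CH:4]/[N+](=O)[O-]>>CO[C@H:8]1[CH2:6][CH:2]=[C:9](F)[CH2:1][C@@H:4]1[N+](=O)[O-]`. In the naming used below, partner A is `[CH2:6]=[CH:2][C:9](=[CH2:1])F`, which bears C1, C2, C6 and C9, and partner B is `CO/[CH:8]=[CH:4]/[N+](=O)[O-]`, which bears C4 and C8. Read off the drawing, partner A is a chain of four carbons, C1, C9, C2 and C6, with a fluorine on C9. Partner B carries a methoxy group on C8 and a nitro group on C4. Two new bonds are drawn, C6-C8 and C1-C4, and they close a six-membered carbocycle in the product `CO[C@H:8]1[CH2:6][CH:2]=[C:9](F)[CH2:1][C@@H:4]1[N+](=O)[O-]`. Within partner A the bond C2-C9 rises to a double bond, while C1-C9 and C2-C6 drop to single bonds. Within partner B the bond C8-C4 drops to a single bond.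

The forecaster reasoned that the nitro group on C4 would pull electron density away and would make C8 the electrophilic carbon of partner B. It thought that the methoxy group on C8 would push density back and would temper that electrophilicity. The fluorine on C9 was expected to perturb partner A only mildly, so that its two ends should differ little. From this the forecaster expected C6-C8 to be short at the saddle point. C1-C4 should, in the forecaster's view, be long, since it closes onto the carbon that bears the nitro group. For the barrier the forecaster argued that the methoxy group would blunt partner B and that the fluorine would offer little help. It also judged the given pairing of the ends to be the less favourable one, so the climb should exceed that of an unsubstituted nitroalkene with the parent diene. The long second bond led the forecaster to expect a saddle point on the early side.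

The geometry comes before the energies. In the optimised saddle point the reacting atoms form a ring of six atoms, in the endo arrangement, and the structure has a single imaginary frequency of 535i cm-1. The bond onto the methoxy-bearing carbon is found as C6-C8 at 2.12 Å at the transition state. For this distance, the forecast of 2.05 Å for C6-C8 is 0.07 Å shorter than the calculated value and counts as a hit. The bond onto the nitro-bearing carbon appears as C1-C4 at 2.26 Å. The forecast of 2.60 Å for C1-C4 is 0.34 Å longer than the calculated value.

The next question is how far the bonding has changed at this point. For what follows, bond orders are Wiberg bond orders in the IAO basis and charges are IAO charges, at B3LYP-D3(BJ)/def2-SVP. The calculation assigns a C6-C8 bond order of 0.42 at the transition state and a C1-C4 bond order of 0.34. Averaged over both, the two forming bonds have made 38% of their change in bond order on average. The same analysis yields a synchronicity of 0.89 at the transition state. As to charge passing between the two molecules, partner A has given up 0.09 e of charge at the transition state. On the position of the saddle point along the path: the blind forecast that the transition state would be early holds: this is an early transition state.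

What remains is the height of the climb. As a convention for the energies, barriers are counted from the separated molecules; unless something else is named they are given in electronic energy, in the gas phase, at ωB97M-V/def2-TZVP//B3LYP-D3(BJ)/def2-SVP. The cost of bending each molecule into its shape at the saddle point can be separated: the electronic distortion energy of partner A at B3LYP-D3(BJ)/def2-SVP in the gas phase, 23.5 kcal/mol, is larger than that of partner B, 14.7 kcal/mol. Against this stands an electronic interaction energy of -19.4 kcal/mol between the two distorted partners at the transition state at B3LYP-D3(BJ)/def2-SVP in the gas phase. The height depends on the functional: with the saddle point and the minima on both sides kept as optimised at B3LYP-D3(BJ)/def2-SVP, the barrier in electronic energy above the separated molecules in the gas phase comes to 18.7 kcal/mol at B3LYP-D3(BJ)/def2-SVP, 18.4 kcal/mol at B3LYP-D3(BJ)/6-31G(d), 20.6 kcal/mol at PBE0-D3(BJ)/def2-TZVP, 22.6 kcal/mol at ωB97X-D/def2-SVP and 25.7 kcal/mol at ωB97M-V/def2-TZVP. Set against that final value, the blind forecast of 21.0 kcal/mol for the barrier in electronic energy above the separated molecules at ωB97M-V/def2-TZVP//B3LYP-D3(BJ)/def2-SVP in the gas phase lies 4.7 kcal/mol under the calculated value.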